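A: On seeing `C#Cc1c[cH:1][cH:4][o:6]1` turn into `C#CC1=C[CH2:1][C-:4]=[O+:6]1`, the forecaster thought of a hydrogen shift between two neighbouring ring carbons. H4 leaves C4, the carbon bonded to O6, and lands on C1.

B: The drawing says as much. C4-H4 breaks, C1-H4 forms, and C4 is left with no hydrogen, drawn with a negative charge beside a positively charged O6. What did the forecaster make of the ethynyl group?

A: The forecaster judged that it would act as a spectator on the remote ring carbon. The forecaster reasoned that the product should lie well above the reactant, since the ring would give up its cyclic conjugation and C4 would become a divalent carbon. It thought that the lone pair of O6 would ease that cost by feeding the empty orbital on C4.

B: And how did it get from there to the barrier?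

A: The forecaster argued that the reverse shift should face only a small climb of its own. The forward barrier was therefore expected to be the reaction energy plus that increment.

B: Which shape did it give the transition state?

A: H4 bridges C1 and C4, so the reacting atoms make a ring of three. The forecaster reasoned that a step costing so much energy should have a transition state that looks like the product. It expected H4 to sit close to C1, and it expected the C4-H4 distance to be stretched past its midpoint.

B: Then geometry before energy. Where does H4 start, and where does it end?

A: The calculation gives C4-H4 at 1.09 Å at the reactant end of the path. For the new bond it gives C1-H4 at 1.11 Å at the product end of the path. Also, the path runs in one stage.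

B: And at the saddle point?

A: There the calculation finds that C4-H4 at the transition state, 1.37 Å, is longer than C1-H4, 1.27 Å.

B: Lengths are one measure. How far have the bonds themselves changed?

A: A convention is needed here: by bond order is meant the Wiberg bond order in the IAO basis, by charge the IAO charge, at B3LYP-D3(BJ)/def2-SVP. With that, the calculation gives C1-H4 with a bond order of 0.50 at the transition state and C4-H4 with a bond order of 0.39. In terms of progress, the two forming and breaking bonds have made 58% of their change in bond order on average. The calculation also gives a synchronicity of 0.96 at the transition state.

B: Does H4 carry charge as it bridges?

A: The calculation puts a charge of 0.16 e on H4 at the reactant end of the path and a charge of 0.24 e on H4 at the transition state.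

B: Now the energies. Counted how?

A: For everything that comes next, barriers are counted from the minimum at the reactant end of the path; unless something else is named they are given in electronic energy, in the gas phase, at ωB97M-V/def2-TZVP//B3LYP-D3(BJ)/def2-SVP. The calculation gives a barrier of 68.4 kcal/mol in electronic energy above the minimum at the reactant end of the path at ωB97M-V/def2-TZVP//B3LYP-D3(BJ)/def2-SVP in the gas phase.

B: And the two ends of the path?

A: Between them the calculation gives a reaction energy of 56.8 kcal/mol in electronic energy between the minima at the two ends of the path at ωB97M-V/def2-TZVP//B3LYP-D3(BJ)/def2-SVP in the gas phase.

B: Then go through the guesses one by one. The height?

A: On the height, the blind forecast of 78.0 kcal/mol for the barrier in electronic energy above the minimum at the reactant end of the path at ωB97M-V/def2-TZVP//B3LYP-D3(BJ)/def2-SVP in the gas phase came out 9.6 kcal/mol too high.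

B: The forming bond?

A: For that distance, the blind forecast of 1.24 Å for C1-H4 at the transition state came out 0.03 Å too short, which counts as a hit.

B: The breaking bond?

A: For that one, the forecast of 1.42 Å for C4-H4 came out 0.05 Å too long, which counts as a hit.

B: And the place of the transition state along the path?

A: On that point, the blind forecast that the transition state would be late does not hold: this is a central transition state.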